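Read as drawn, the diene `Cl[C:2]1=[CH:1][CH:4]=[CH:3]C1` is a five-membered ring with a chlorine atom on C2, one terminus of its conjugated unit; the other terminus, C3, bears only hydrogen, and both termini are joined to the ring's one saturated methylene carbon. The alkene partner `O=C[C:9](F)=[CH2:5]` carries a fluorine atom and an aldehyde group on C9, while C5 is an unsubstituted methylene end. In the product `O=C[C@:9]1(F)[C@H:3]2C[C@:2](Cl)([CH:1]=[CH:4]2)[CH2:5]1` two new bonds appear: C2-C5 forms, and C3-C9 forms. Within the diene, C2-C1 drops to a single bond and C4-C3 drops to a single bond, while C1-C4 rises to a double bond; in the alkene, C5-C9 drops to a single bond. The chlorine-bearing carbon is thus joined to the methylene end, and the carbon with fluorine and aldehyde to the unsubstituted diene terminus.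

At the saddle point the reacting atoms form a ring of six atoms, in an endo arrangement with the alkene partner s-cis. The saddle point and the minima on both sides were optimised at B3LYP-D3(BJ)/def2-SVP; all other levels enter as single points on those structures. How high is the barrier, and how does its value depend on the level chosen for the energy? For what comes next, barriers are counted from the separated molecules; unless something else is named they are given in electronic energy, in the gas phase, at B3LYP-D3(BJ)/def2-SVP.

The shifts are taken in the order of the level names. With only the basis set exchanged, set against B3LYP-D3(BJ)/def2-SVP, B3LYP-D3(BJ)/6-31G(d)//B3LYP-D3(BJ)/def2-SVP moves the barrier, counted from the separated molecules, by 0.5 kcal/mol, which counts as about the same, both in electronic energy in the gas phase. Next, set against B3LYP-D3(BJ)/def2-SVP, M06-2X/6-311+G(d,p)//B3LYP-D3(BJ)/def2-SVP raises the barrier, counted from the separated molecules, by 3.0 kcal/mol, both in electronic energy in the gas phase. For the third, set against B3LYP-D3(BJ)/def2-SVP, ωB97M-V/def2-TZVP//B3LYP-D3(BJ)/def2-SVP raises the barrier, counted from the separated molecules, by 6.5 kcal/mol, both in electronic energy in the gas phase. The remaining two levels share their functional and differ in basis set. For one of them, set against B3LYP-D3(BJ)/def2-SVP, ωB97X-D/6-311+G(d,p)//B3LYP-D3(BJ)/def2-SVP raises the barrier, counted from the separated molecules, by 6.1 kcal/mol, both in electronic energy in the gas phase. For its partner, set against B3LYP-D3(BJ)/def2-SVP, ωB97X-D/def2-TZVP//B3LYP-D3(BJ)/def2-SVP raises the barrier, counted from the separated molecules, by 8.8 kcal/mol, both in electronic energy in the gas phase.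

What, then, are the barriers themselves? For this one saddle point, keeping the structures of the saddle point and of the minima on both sides as B3LYP-D3(BJ)/def2-SVP gave them, the barrier in electronic energy above the separated molecules in the gas phase is 7.2 kcal/mol at B3LYP-D3(BJ)/def2-SVP, 6.7 kcal/mol at B3LYP-D3(BJ)/6-31G(d), 10.2 kcal/mol at M06-2X/6-311+G(d,p), 13.7 kcal/mol at ωB97M-V/def2-TZVP, 13.3 kcal/mol at ωB97X-D/6-311+G(d,p) and 16.0 kcal/mol at ωB97X-D/def2-TZVP.

There remains the energy of the bicyclic product relative to its two components. The geometry's own level yields a reaction energy of -28.7 kcal/mol in electronic energy between the separate, relaxed molecules of the two sides at B3LYP-D3(BJ)/def2-SVP in the gas phase. The single point with the exchanged basis set has a reaction energy of -29.9 kcal/mol in electronic energy between the separate, relaxed molecules of the two sides at B3LYP-D3(BJ)/6-31G(d)//B3LYP-D3(BJ)/def2-SVP in the gas phase. Then comes a reaction energy of -33.2 kcal/mol in electronic energy between the separate, relaxed molecules of the two sides at M06-2X/6-311+G(d,p)//B3LYP-D3(BJ)/def2-SVP in the gas phase. The calculation returns a reaction energy of -32.9 kcal/mol in electronic energy between the separate, relaxed molecules of the two sides at ωB97M-V/def2-TZVP//B3LYP-D3(BJ)/def2-SVP in the gas phase. The final pair consists of a reaction energy of -32.5 kcal/mol in electronic energy between the separate, relaxed molecules of the two sides at ωB97X-D/6-311+G(d,p)//B3LYP-D3(BJ)/def2-SVP in the gas phase and a reaction energy of -29.1 kcal/mol in electronic energy between the separate, relaxed molecules of the two sides at ωB97X-D/def2-TZVP//B3LYP-D3(BJ)/def2-SVP in the gas phase.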